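The bonds to be made and broken are read from the labelled reaction `CC(=O)Oc1ccc(/[N:1]=[CH:9]/[C:8](C)=[N+:2]=[N-:7])cc1>>CC(=O)Oc1ccc(-[n:1]2[cH:9][c:8](C)[n:2][n:7]2)cc1`. As drawn, from left to right, this step is a ring closure of an alpha-diazoimine to a 1,2,3-triazole. One bond has to be made, N1-N7, and no bond between the labelled atoms has to be broken outright. The reactant holds the five reacting atoms in an open chain, N1, C9, C8, N2 and N7, attached through N1 to a benzene ring. The ring position opposite N1 bears an acetoxy group, an ester joined through the phenol oxygen. N1 is the imine nitrogen, and it is double-bonded to C9. C9 bears one hydrogen and is single-bonded to C8. C8 is the diazo carbon: it bears a methyl group and is double-bonded to N2. N2 carries a formal positive charge and N7, at the end of the chain, a formal negative charge, and the drawing joins these two atoms by a double bond. N1 and N7 are the two ends of the chain, so a bond between them closes a ring. N1-N7 forms, and the new five-membered ring consists of N1, C9, C8, N2 and N7. In a drawing of that ring with localised bonds, N1-C9 and C8-N2 drop to single bonds and C9-C8 rises to a double bond. The formal charges on N2 and N7 are gone, and the product is a neutral triazole. N1 now bears the aryl group and two ring bonds, C9 keeps its hydrogen, C8 keeps its methyl group, and N2 and N7 bear no substituent. Both barriers are electronic energies in the gas phase, counted from the minimum at the reactant end of the path, on geometries from B3LYP-D3(BJ)/def2-SVP. At M06-2X/def2-TZVP this step's barrier is 11.2 kcal/mol, at ωB97M-V/def2-TZVP 9.0 kcal/mol: a move by -2.2 kcal/mol. Eight of ten of the 31 steps of its class computed alike show a move between -2.3 kcal/mol and -2.2 kcal/mol, with a median of -2.2 kcal/mol: this step lies at the upper edge of that span. Add the class's median to a barrier at M06-2X/def2-TZVP: in eight of ten or more of these steps the sum lay within 0.1 kcal/mol of the barrier at ωB97M-V/def2-TZVP; on a next step of the class allow for as much. For this step the sum is 9.0 kcal/mol and the barrier at ωB97M-V/def2-TZVP 9.0 kcal/mol: 0.0 kcal/mol apart, within the allowance; without the median added the miss is 2.2 kcal/mol; this step is one of the 31 steps counted.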